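`O=[S:7]1(=O)[CH2:3][CH:9]=[CH:6][C@H:5]1F>>O=[S:7]=O.F/[CH:5]=[CH:6]\[CH:9]=[CH2:3]`

`O=[S:7]1(=O)[CH2:3][CH:9]=[CH:6][C@@H:5]1c1cccc(F)c1>>O=[S:7]=O.Fc1cccc(/[CH:5]=[CH:6]\[CH:9]=[CH2:3])c1`

The two reactions drawn here belong to one class: read from left to right, each is a cheletropic loss of sulfur dioxide from a 3-sulfolene to a diene.

The single change between the two structures is the group on C5: a fluorine atom in the fluoro member, and a 3-fluorophenyl ring bonded through one of its carbons in the 3-fluorophenyl member. Both reactants are five-membered rings of S7, C3, C9, C6 and C5. S7 carries two oxygens, each by a double bond, and is bonded to both C3 and C5. C3 is a methylene carbon, C9 and C6 share the ring's carbon-carbon double bond, and C5 bears one hydrogen beside its group. In both members, C3-S7 and C5-S7 break, and no bond joins two atoms that were apart. C3-C9 rises to a double bond, C6-C5 rises to a double bond, and C9-C6 drops to a single bond. The changed group stands directly on a reacting atom: C5 is one of the two carbons that part from S7. In the 3-fluorophenyl member, the fluorine of the aryl ring is meta to the carbon bonded to C5. S7 departs with its two oxygens as sulfur dioxide. The other product is a butadiene chain of C3, C9, C6 and C5, with the group at the C5 end, drawn cis to C9 across C6-C5.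

A barrier means, for both members, the height above the reactant at its lowest located minimum; no structure is optimised anew for the other kind of energy: geometries and harmonic frequencies are those of B3LYP-D3(BJ)/def2-SVP; at 1.0 kcal/mol or less a gap counts as too close to call; the barriers are given at B3LYP-D3(BJ)/def2-SVP, in the gas phase, all of them; 298.15 K and 1 atm, ideal gas, are the conditions of the free energies. In electronic energy, the fluoro member has a barrier of 17.5 kcal/mol and the 3-fluorophenyl member one of 19.2 kcal/mol; between the two lies a gap of 1.7 kcal/mol, the fluoro member being the lower. The fluoro member's barrier stands at 15.3 kcal/mol and the 3-fluorophenyl member's at 17.2 kcal/mol in free energy; between the two lies a gap of 1.9 kcal/mol, the fluoro member being the lower. Between electronic energy and free energy the two barriers move by -2.2 kcal/mol (the fluoro member) and -2.0 kcal/mol (the 3-fluorophenyl member); the 3-fluorophenyl member's barrier less the fluoro member's makes a gap of +1.7 kcal/mol before the change and of +1.9 kcal/mol after, a move of 0.2 kcal/mol. Over 397 counted pairs, made of 293 reactions of this class, the median size of a barrier's move is 2.5 kcal/mol, that of a gap's move 0.4 kcal/mol; 1.2 kcal/mol or less is the move of eight gaps in ten; the order that is called in electronic energy, in 225 pairs, stands in free energy in 179, is turned round in none and is too close to call in 46; this pair is one of those counted. With a further pair of the class in view, what the gap is in electronic energy serves as the estimate in free energy, and eight of ten stay within 1.2 kcal/mol of that; against a gap's 0.4 kcal/mol, a barrier's own median move is 2.5 kcal/mol: twice as much or more; these numbers leave aside how near the harmonic treatment comes to the truth. Here the gap moves by 0.2 kcal/mol, which is within the allowance of 1.2 kcal/mol; the order of the two holds, with the fluoro member the lower in electronic energy as in free energy.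

How often such an estimate holds was counted on some computed cases of the class; for further cases it may hold less often.

B3LYP-D3(BJ)/def2-SVP puts the electronic barriers too low: on the same geometries ωB97M-V/def2-TZVP gives 31.9 kcal/mol for the fluoro member and 34.7 kcal/mol for the 3-fluorophenyl member.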